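What does the barrier of this step come to in two kinds of calculation, and what should I allow for on a next step of its kind?

Start with the groups on the reacting atoms in the drawing: `C/[N+:10]([CH2-:9])=[CH:4]/[C:5](C)=[O:8].CO[C:6]#[CH:2]>>CO[C:6]1=[CH:2][CH2:9][N:10](C)[C@H:4]1[C:5](C)=[O:8]`. As drawn, from left to right, this step is a 1,3-dipolar cycloaddition of an azomethine ylide to an alkyne. In the ylide, C4 bears a hydrogen and an acetyl group, whose carbonyl is C5 and O8, and C4 is double-bonded to N10. N10 carries the positive charge and a methyl group. C9, the methylene end with the negative charge, is bonded to N10. In the alkyne, C6 bears the methoxy group and C2 bears a hydrogen. Two bonds form: C4-C6 joins the acetyl-bearing carbon to the methoxy-bearing carbon, and C9-C2 joins the methylene end to the terminal alkyne carbon. C6-C2 drops from a triple to a double bond. The carbon-nitrogen double bond of the ylide becomes a single bond. The product is a neutral five-membered ring of N10, C4, C6, C2 and C9, with C4 now a stereocentre and the methoxy group on the ring double bond at C6.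

Gas phase, electronic energies, barriers from the separated molecules; the geometries come from B3LYP-D3(BJ)/def2-SVP. +2.9 kcal/mol: by so much this step's barrier moves from B3LYP-D3(BJ)/def2-SVP, 2.0 kcal/mol, to ωB97M-V/def2-TZVP, 4.9 kcal/mol. In its class the 209 steps computed alike have a median move of +2.8 kcal/mol; eight of ten are found in the span from +1.9 kcal/mol to +3.7 kcal/mol: this step lies inside that span. On a next step computed alike the B3LYP-D3(BJ)/def2-SVP barrier and the class's median together estimate the barrier that ωB97M-V/def2-TZVP would give, allowance 0.9 kcal/mol: eight of ten or more of the counted steps lay inside. Left as it stands, this step's 2.0 kcal/mol at B3LYP-D3(BJ)/def2-SVP lies 2.9 kcal/mol from its barrier at ωB97M-V/def2-TZVP; after the median is added the sum, 4.8 kcal/mol, stands 0.1 kcal/mol away, within the allowance. This step is itself among the 209 steps counted.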